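Which bonds change in `C[C:5](=[O:9])[SiH2:3]c1ccc(F)cc1>>C[C:5][O:9][SiH2:3]c1ccc(F)cc1`, and what sits at the reacting atoms?

Si3-O9 has to be made and Si3-C5 has to be broken. As drawn, from left to right, this step is a 1,2-shift of silicon from carbon to oxygen in an acylsilane. Let us take the reactant atom by atom. C5 is the carbonyl carbon: it carries a methyl group, a double bond to O9 and a single bond to Si3. Si3 has four single bonds, two of them to hydrogen, one to C5 and one to a benzene ring. That ring bears a fluorine atom para to silicon. O9 has C5 as its one partner in the reactant. On the product side, Si3 passes from C5 to O9, which then has two partners, C5 and Si3, and C5-O9 drops to a single bond. C5 ends with two bonds as drawn, one to the methyl carbon and one to O9, and it bears no drawn charge: the product is a carbene, with the silyl group on oxygen.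

The geometries are those optimised in the gas phase, and a solvent model enters by single-point energies on them; all barriers rest on electronic energies from B3LYP-D3(BJ)/def2-SVP; each barrier stands above the reactant at its lowest located minimum. This step's barrier is 34.8 kcal/mol in the gas phase and 35.8 kcal/mol in a conductor-like polarizable continuum model of acetonitrile; the shift with the change of medium is +1.0 kcal/mol. Among the steps counted for the class, 105 in all, a median shift of +1.0 kcal/mol is found, and a span of +0.2 kcal/mol to +1.7 kcal/mol for eight of ten; this step is one of the counted; it lies within that span. If a further step of this class is in question, its barrier in the gas phase plus 1.0 kcal/mol stands for the one in the conductor-like model of acetonitrile; the margin on that is 0.8 kcal/mol, the span's greatest distance from the median; the margin takes up the spread of the shift: how near a continuum model comes to a real solvent is another matter; with 0.8 kcal/mol of margin on 1.0 kcal/mol, eight cases of ten share the sign of the shift, while its size runs from +0.2 kcal/mol to +1.7 kcal/mol. For the step at hand, 34.8 kcal/mol plus 1.0 kcal/mol gives 35.8 kcal/mol, the very value computed in the conductor-like model of acetonitrile, to the tenth; had nothing been added, 1.0 kcal/mol would lie between the two. With the geometries unchanged, a better level, ωB97M-V/def2-TZVP, gives this step a gas-phase barrier of 27.1 kcal/mol.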